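The 4-nitrophenyl member: `C[C@@H:5]1[CH:4]=[C:9](c2ccc([N+](=O)[O-])cc2)[CH2:6][C:3]1=[O:8]>>C/[CH:5]=[CH:4]\[C:9](c1ccc([N+](=O)[O-])cc1)=[CH2:6].[C-:3]#[O+:8]`. The trifluoromethyl member: `C[C@@H:5]1[CH:4]=[C:9](C(F)(F)F)[CH2:6][C:3]1=[O:8]>>C/[CH:5]=[CH:4]\[C:9](C(F)(F)F)=[CH2:6].[C-:3]#[O+:8]`. One class holds both reactions shown: taken from left to right as drawn, either one is a cheletropic loss of carbon monoxide from a cyclic ketone to a diene.

Same in both reactions: a five-membered ring on the left-hand side, an open-chain diene and a carbon monoxide molecule on the right-hand side, and one set of labels on the reacting atoms. Reading round the ring: C3 carries the carbonyl oxygen O8, C5 carries a methyl group and a hydrogen, C4 is joined to C9 by the ring's double bond, and C6 is a methylene carbon bonded to C3. On the right-hand side, C3 and O8 make up the carbon monoxide, while C5, C4, C9 and C6 form the diene, with the methyl group on C5 at one end and C6 as the methylene end at the other.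

Two bonds are gone: C5-C3 and C6-C3 break, which opens the ring. No bond joins atoms that were unbonded on the left-hand side. C5-C4 rises to a double bond, C9-C6 rises to a double bond, C4-C9 drops to a single bond, and C3-O8 rises to a triple bond. C5 is a stereocentre on the left-hand side and an alkene carbon on the right-hand side.

The one group that is changed stands on C9: a 4-nitrophenyl group in the 4-nitrophenyl member, a trifluoromethyl group in the trifluoromethyl member. On each side it sits directly on an atom whose bonds change. C9 is shared by C4-C9 and C9-C6. On the left-hand side it is on a ring alkene carbon; on the right-hand side, on an inner carbon of the diene.

Structures are not part of the comparison: reactants and products are the gas-phase ones in both media; what is compared throughout is the electronic reaction energy at B3LYP-D3(BJ)/def2-SVP; lower means more negative or less positive, and a lower member is named only where the two differ by more than 1.0 kcal/mol; either member's reaction energy is a difference between the separate, relaxed molecules of the two sides: right-hand side less left-hand side. The reaction energies in the gas phase are 32.2 kcal/mol (the 4-nitrophenyl member) and 31.3 kcal/mol (the trifluoromethyl member), 0.9 kcal/mol from each other: no lower member is named. In a conductor-like polarizable continuum model of acetonitrile, 35.3 kcal/mol is computed as the reaction energy of the 4-nitrophenyl member, 33.5 kcal/mol as that of the trifluoromethyl member, so that the trifluoromethyl member lies 1.8 kcal/mol lower. The trifluoromethyl member's reaction energy less the 4-nitrophenyl member's equals the energy of an exchange on paper, in which the trifluoromethyl member's reaction runs forwards and the 4-nitrophenyl member's backwards. The shifts from the gas phase to the conductor-like model of acetonitrile are +3.1 kcal/mol (the 4-nitrophenyl member) and +2.2 kcal/mol (the trifluoromethyl member); the difference was -0.9 kcal/mol and becomes -1.8 kcal/mol: a change of 0.9 kcal/mol. The count for this class covers 320 pairs built from 264 reactions: the median sizes are 2.3 kcal/mol for the shift of a reaction energy and 0.4 kcal/mol for the change of a difference; in eight pairs out of ten the change stays at 0.9 kcal/mol or less; of 192 pairs with a lower member in the gas phase, that member is still the lower in the conductor-like model of acetonitrile in 175, the other one in none, and the call is too close in 17; this pair is one of the pairs counted for the class. For a pair of the class that was not counted, the difference in the conductor-like model of acetonitrile can be put equal to the one in the gas phase, a rule that is off by 0.9 kcal/mol or less eight times out of ten; in 175 of the 192 ranked pairs the lower member stays the same; for a single reaction energy the median shift is 2.3 kcal/mol: at least twice a difference's 0.4 kcal/mol; what is measured is the change of medium, not the error of the continuum model. This pair's own difference changes by 0.9 kcal/mol between the two settings, within the rule's 0.9 kcal/mol; and a ranking is possible in the conductor-like model of acetonitrile (the trifluoromethyl member lower) but not in the gas phase.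

How often such an estimate holds was counted on some computed cases of the class; for further cases it may hold less often.

On the same geometries the more reliable ωB97M-V/def2-TZVP gives gas-phase reaction energies of +26.7 kcal/mol for the 4-nitrophenyl member and +26.4 kcal/mol for the trifluoromethyl member.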